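Which bonds have to be made and which have to be broken in `CC(C)[C:5](C)=[C:8]=O.COC[CH:2]=[O:4]>>COC[C@@H:2]1[C@@:5](C)(C(C)C)[C:8](=O)[O:4]1`? As drawn, from left to right, this step is a [2+2] cycloaddition of a ketene with a carbonyl compound to a beta-lactone. Two bonds form, C5-C2 and C8-O4, and no bond breaks outright. Two others drop in order: C5-C8 drops to a single bond, and C2-O4 drops to a single bond.

Take the two molecules in turn. The ketene is `CC(C)[C:5](C)=[C:8]=O`. Where do its atoms stand? C8 is the central carbon, with one double bond to C5 and another to an oxygen that carries no label. C5 is the end carbon, and it bears a methyl group and an isopropyl group, with no hydrogen on it. The second molecule is `COC[CH:2]=[O:4]`, an aldehyde. What sits at its carbonyl carbon? C2 bears one hydrogen and a methoxymethyl group, and it has a double bond to O4. O4 has no other neighbour.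

So how do the atoms pair up? The end carbon of the ketene, C5, bonds to the carbonyl carbon, C2, and the central carbon, C8, bonds to the carbonyl oxygen, O4. None of the structures carries a formal charge.

The product is `COC[C@@H:2]1[C@@:5](C)(C(C)C)[C:8](=O)[O:4]1`. What is new in it? A four-membered ring of C2, C5, C8 and O4 is new. C5 now bears four carbon neighbours: the methyl group, the isopropyl group, C2 and C8. C2 bears its hydrogen, the methoxymethyl group, C5 and O4. C8 bears O4, C5 and the unlabelled oxygen, now a lactone carbonyl oxygen. Both C2 and C5 are drawn as stereocentres.

Geometries from B3LYP-D3(BJ)/def2-SVP; on them electronic energies in the gas phase, barriers from the separated molecules. +3.7 kcal/mol: by so much this step's barrier moves from B3LYP-D3(BJ)/def2-SVP, 20.2 kcal/mol, to B3LYP-D3(BJ)/def2-TZVP, 23.9 kcal/mol. Its class, 357 steps computed alike, has a median of +3.0 kcal/mol for that change, with eight of ten from +2.2 kcal/mol to +4.1 kcal/mol: this step lies inside that span. In eight of ten or more of these steps the class's median, added to the barrier at B3LYP-D3(BJ)/def2-SVP, gave the barrier at B3LYP-D3(BJ)/def2-TZVP to within 1.1 kcal/mol: on a next step of the class computed alike allow for that much. This step's own sum, 23.2 kcal/mol, misses its barrier at B3LYP-D3(BJ)/def2-TZVP by 0.7 kcal/mol: within the allowance.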